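The starting material `C[C:4]1(C)[C:7](=O)[O:6]N[C:1]1=O` is a five-membered ring. C4 carries two methyl groups and sits between two carbonyl carbons, C1 and C7. C7 is tied to the ring oxygen O6, O6 to the nitrogen, and the nitrogen to C1. The products are `C[C:4](C)=[C:7]=O` and `O=[C:1]1N[O:6]1`. To get there, C4-C1 breaks and C7-O6 breaks, while C1-O6 forms as a new bond. C4 and C7 stay joined and leave as one fragment with the two methyl groups; C1, the nitrogen and O6 stay behind as a three-membered ring. At the transition state the reacting atoms form a ring of four atoms: C1, C4, C7 and O6.

What would one make of this from the drawings alone? The forecaster reasoned that both products are high in energy next to the five-membered ring. It reasoned that the step should therefore cost a lot of energy, and it expected a transition state lying late. On timing, the forecaster pictured the events at C1 as an acyl shift, in which C1 would have to let go of C4 before it could bind properly to O6. The forecaster thought that the two methyl groups on C4 would support whatever character builds up there, so that C4-C1 should stretch first. It expected C7-O6 to give way afterwards, so that the path would show a single saddle but two recognisable stages. The forecaster argued that a barrier for such a step should be very high, above that of a plain lactone fragmentation.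

Now to the computed path, walked from the reactant end. Two conventions come beforehand: the bond orders are of Wiberg's kind, in the IAO basis, and the level is B3LYP-D3(BJ)/def2-SVP in the gas phase and the energies are given in electronic energy, unless something else is named; a barrier is counted from the minimum at the reactant end of the path.

At the start of the stretch, the things to look at are the gap between C1 and O6 across the ring and the state of the two ring bonds that have to go: 2% into the stretch of the path in which the bonds change, the electronic energy at B3LYP-D3(BJ)/def2-SVP in the gas phase stands at 30.4 kcal/mol above the minimum at the reactant end of the path; C1-O6 is 2.09 Å long (bond order 0.05), C4-C1 is 1.53 Å long (0.91), C7-O6 is 1.45 Å long (0.87).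

The next thing to ask is where the top of the climb sits. In the calculation, the transition state comes at 60% of the stretch of the path in which the bonds change. On the position of the saddle, the blind forecast that the transition state would be late does not hold: judged by how far the bond changes have come, the transition state is central.

Beyond the top, the bond worth watching is the one between C4 and C1, alongside the new link from C1 to O6 and the old one from C7 to O6: 75% into the stretch of the path in which the bonds change, the electronic energy at B3LYP-D3(BJ)/def2-SVP in the gas phase stands at 82.5 kcal/mol above the minimum at the reactant end of the path; C1-O6 is 1.40 Å long (bond order 0.86), C4-C1 is 1.83 Å long (0.50), C7-O6 is 2.61 Å long (0.02).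

Which of the bonds at C1 moves when? The computed path says that C1-O6 reaches half of its change at 49% of the stretch of the path in which the bonds change, and that C4-C1 reaches half of its change at 77% of that stretch. For the third bond, C7-O6 reaches half of its change at 30% of that stretch. Along the path C4-C1 lags behind C7-O6. The forecast that C7-O6 would give way after C4-C1 does not hold. Regarding the sequence at C1, the blind forecast that C4-C1 would change before C1-O6 along the path does not hold: along the path C4-C1 lags behind C1-O6. The forecast that the path would run in two stages does not hold: along the path the bonds change in one stage.

That leaves the height of the climb. The path tops out with a barrier in electronic energy above the minimum at the reactant end of the path at B3LYP-D3(BJ)/def2-SVP in the gas phase that comes to 83.6 kcal/mol. A single-point energy on the same geometries yields a barrier in electronic energy above the minimum at the reactant end of the path at ωB97M-V/def2-TZVP//B3LYP-D3(BJ)/def2-SVP in the gas phase that comes to 79.7 kcal/mol. For the height, the blind forecast of 62.0 kcal/mol for the barrier in electronic energy above the minimum at the reactant end of the path at B3LYP-D3(BJ)/def2-SVP in the gas phase came out 21.6 kcal/mol too low.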